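In `C[C:3](=[O:4])[O:1][C@@H:2](C(=O)C(F)(F)F)[CH3:5]>>C[C:3]([OH:4])=[O:1].O=C(C(F)(F)F)[CH:2]=[CH2:5]`, C2 of the reactant bears the ester oxygen O1, one hydrogen, the methyl carbon C5 and the carbonyl carbon of a trifluoroacetyl group. As drawn, from left to right, this step is an ester pyrolysis (syn elimination of an acid from a carboxylic or carbonic ester). The reactant `C[C:3](=[O:4])[O:1][C@H:2]([CH3:5])C(=O)C(F)(F)F` is an acetate ester: its acyl carbon C3 holds a methyl group, the carbonyl oxygen O4 and the single-bonded oxygen O1. C5 carries three hydrogens, among them H5, and C2 is a stereocentre as drawn. The right side has two separate molecules. One is acetic acid, `C[C:3](=[O:1])[OH:4]`, in which C3 holds a hydroxyl group made up of O4 and the former H5, and a carbonyl oxygen O1. The other is `[CH2:5]=[CH:2]C(=O)C(F)(F)F`, a vinyl ketone with a trifluoromethyl group on its carbonyl carbon, and its terminal methylene carbon is C5. The H5-O4 bond is new on the product side. The H5-C5 bond and the C2-O1 bond are gone. C5-C2 rises to a double bond, O1-C3 rises to a double bond, and C3-O4 drops to a single bond. At the transition state the six reacting atoms C3, O1, C2, C5, H5 and O4 form a ring, and the trifluoroacetyl carbonyl group is s-cis to the forming C5-C2 double bond. Each reaction energy is taken between the separate, relaxed molecules of the two sides; electronic energies in the gas phase are used throughout; the geometries come from B3LYP-D3(BJ)/def2-SVP and stay the same at both levels. For this step the calculation gives a reaction energy of 18.4 kcal/mol at B3LYP-D3(BJ)/def2-SVP and of 11.2 kcal/mol at B3LYP-D3(BJ)/def2-TZVP; the shift is -7.2 kcal/mol. Over 220 counted steps of this class, shifts run from -6.3 kcal/mol to -4.7 kcal/mol in eight cases of ten, with a median of -5.3 kcal/mol; among those counted, this step lies under that span. For a further step in this class, take 5.3 kcal/mol off the value at B3LYP-D3(BJ)/def2-SVP, and the result estimates that step's reaction energy at B3LYP-D3(BJ)/def2-TZVP, give or take 1.0 kcal/mol (how far that span reaches from its median); what the margin covers is the shift's spread among the counted steps, not the error of either level. On this step: 18.4 kcal/mol less 5.3 kcal/mol gives 13.1 kcal/mol; the value computed at B3LYP-D3(BJ)/def2-TZVP is 11.2 kcal/mol; the two values lie 1.9 kcal/mol apart, outside the margin.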